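`c1ccc(C[C:7]2=[CH:1][CH2:2][S:8][CH:4]=[CH:9]2)cc1`

The one substituent in the drawing is a benzyl group, on C7, and the ring atoms flanking C7 are C1 and C9: `c1ccc(C[C:7]2=[CH:1][CH2:2][S:8][CH:4]=[CH:9]2)cc1>>c1ccc(C/[C:7](=[CH:9]/[CH:4]=[S:8])[CH:1]=[CH2:2])cc1`.

As drawn, from left to right, this step is a six-electron ring opening of a 2H-thiopyran, in which the bond from sulfur to the saturated ring carbon breaks, to an open-chain thiocarbonyl compound with a cis middle double bond.

Left side, for my own reference: a six-membered ring of five carbons and one sulfur. C7 carries the benzyl group and is double-bonded to C1. C1 bears one hydrogen and is bonded to C2, a methylene carbon with two hydrogens. C2 is bonded to S8, and S8 is bonded to C4. C4 and C9 bear one hydrogen each and share the other ring double bond, and C9 is bonded to C7, completing the ring.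

Right side: an open chain with a branch at C7. Attached to C7 are the benzyl group, a vinyl group made of C1 and C2, and a double bond to C9. C9 is singly bonded to C4, and C4 carries a terminal sulfur, S8, with C4 as its only partner. C2 is now a terminal methylene carbon.

Bond changes: S8-C2 breaks, and no atom pair gains a bond that was absent on the left. S8-C4 rises to a double bond, as do C2-C1 and C7-C9. C1-C7 drops to a single bond, and C9-C4 drops to a single bond.

All energies are electronic energies in the gas phase; each reaction energy is taken between the reactant and the product, each at its lowest located minimum; both levels are run on one set of geometries, from B3LYP-D3(BJ)/def2-SVP.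

This step's reaction energy is 14.0 kcal/mol at B3LYP-D3(BJ)/def2-SVP and 19.3 kcal/mol at ωB97M-V/def2-TZVP: the reaction energy shifts by +5.3 kcal/mol.

Within the class, over 290 counted steps, the shift has a median of +5.6 kcal/mol, eight of ten from +3.8 kcal/mol to +7.0 kcal/mol; among those counted, this step lies inside that span.

On a further step of the class, the class's rule gives that step's reaction energy at ωB97M-V/def2-TZVP as the one at B3LYP-D3(BJ)/def2-SVP plus 5.6 kcal/mol, with a margin of 1.8 kcal/mol, as far as that span reaches from the median; such a margin covers the move from one level to the other and says nothing of the error left at the second.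

Applied to this step, the rule turns 14.0 kcal/mol into 19.6 kcal/mol (plus 5.6 kcal/mol); at ωB97M-V/def2-TZVP the calculation gives 19.3 kcal/mol; the two values lie 0.3 kcal/mol apart, inside the margin.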